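Student: What has to happen for water to add to `[H]/N=N/CC(C)C` and give `CC(C)N(N)CO`, and how hard is that?

Tutor: List the bonds, using the labelled reaction `[H]/[N:7]=[N:9]/[CH2:4][CH:6](C)C.[OH2:1]>>C[CH:6](C)[N:9]([NH2:7])[CH2:4][OH:1]`. Three bonds form: N7-H1, C4-O1 and C6-N9. Two bonds break: O1-H1 and C6-C4. In the drawn structures N9-N7 is a double bond in the reactant and a single bond in the product.

Now read the groups around these atoms. In the reactant, C4 is a methylene carbon bonded to N9 on one side and to C6 on the other. C6 is a methine carbon that bears two methyl groups. N7 is the terminal nitrogen and bears one hydrogen. Water brings O1 and H1. In the product, C6 with its two methyl groups is bonded to N9, C4 holds the hydroxyl oxygen O1 and keeps its bond to N9, and N7 bears two hydrogens. So the isopropyl carbon changes its neighbour from carbon to nitrogen, while water is split between N7 and C4. The reacting atoms O1, H1, N7, N9, C4 and C6 form a ring of six atoms at the transition state.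

With five bonds changing in one step, the questions are these. How long is each of them at the saddle point? Has the hydrogen transfer come as far as the changes at carbon? Has C6 let go of C4 to the same degree as it has taken hold of N9?

For the distances, the calculation gives 1.10 Å for N7-H1 and 2.12 Å for C4-O1 and 2.21 Å for C6-N9 and 1.58 Å for O1-H1 and 2.17 Å for C6-C4 at the transition state.

To turn distances into shares we need bond orders: charges are IAO charges and bond orders are Wiberg bond orders in the IAO basis, at B3LYP-D3(BJ)/def2-SVP on the data set's geometries. On the hydrogen: O1-H1 stands at 75% of its change in bond order at the transition state, and N7-H1 stands at 74% of its change in bond order. On the oxygen's new bond to carbon: C4-O1 stands at 36% of its change in bond order, and at the transition state, C4-O1 is less advanced than O1-H1. On the migrating carbon: C6-C4 stands at 68% of its change in bond order at the transition state, and C6-N9 stands at 30% of its change in bond order. For these two the calculation finds that C6-C4 is further along than C6-N9 at the transition state. The bond between the nitrogens shows a bond order of 1.34 for N9-N7 at the transition state. Where does the electron density sit while water is being split? The calculation gives a charge of -0.79 e on O1 and a charge of -0.35 e on N7. Over all the bonds, the several forming and breaking bonds have made 57% of their change in bond order on average, and the transition state is central.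

Now for how hard it is. A word on conventions: energies are given in electronic energy at B3LYP-D3/TZVP in the gas phase, unless something else is named, and a barrier is counted from the separate reactants, each as the data set optimised it on its own. The energies are the RGD1 data set's own, at B3LYP-D3/TZVP; the set assigned the saddle point to this reaction with a trained classifier and reports no path followed from it at a DFT level; bond orders and charges are ours, at B3LYP-D3(BJ)/def2-SVP on the data set's geometries. The calculation gives a barrier in electronic energy at B3LYP-D3/TZVP in the gas phase (above the separate reactants, each as the data set optimised it on its own) that comes to 75.2 kcal/mol. How do the two sides compare? The calculation gives a reaction energy of -11.3 kcal/mol in electronic energy at B3LYP-D3/TZVP in the gas phase (between the molecules of the two sides, each as the data set optimised it on its own). For the way back it gives a reverse barrier in electronic energy at B3LYP-D3/TZVP in the gas phase (above the product as the data set optimised it on its own) that comes to 86.5 kcal/mol.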